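Look at what sits on the reacting atoms in `FC(F)(F)[C:1]#[N+:8][O-:4].C/[CH:9]=[N:3]/C>>C[C@@H:9]1[O:4][N:8]=[C:1](C(F)(F)F)[N:3]1C`. You have a trifluoromethyl group on C1 and a methyl group on C9, and N3 bears a methyl group of its own. As drawn, from left to right, this step is a 1,3-dipolar cycloaddition of a nitrile oxide to an imine. What are the two molecules on the left? The nitrile oxide `[O-:4][N+:8]#[C:1]C(F)(F)F` is a chain running from C1 through N8 to O4, drawn with a formal positive charge on N8 and a formal negative charge on O4. The imine `C/[CH:9]=[N:3]/C` has C9 double-bonded to N3, and its two methyl groups are drawn on opposite sides of that double bond. And on the right? You find one molecule, `C[C@@H:9]1[O:4][N:8]=[C:1](C(F)(F)F)[N:3]1C`, with a ring of five atoms: O4, N8, C1, N3 and C9. Which bonds are new? Two bonds form: C1-N3 closes one side of the ring and O4-C9 closes the other. Which bonds are gone? The triple bond C1-N8 of the left side stands as a double bond on the right, and N3-C9 drops to a single bond. What has become of the formal charges? The product is drawn with none. C9 is a stereocentre in the product, and it is drawn with one configuration. A single level serves throughout, B3LYP-D3(BJ)/def2-SVP in the gas phase, for geometries and harmonic frequencies too; throughout this class two molecules become one; each reaction energy is the difference between the separate, relaxed molecules of the two sides: what the product side has, less what the reactant side has; 298.15 K, every species an ideal gas at 1 atm. A correction of +18.7 kcal/mol leads from this step's reaction energy of -45.6 kcal/mol in electronic energy to -26.9 kcal/mol in free energy. By itself the entropy term is +15.8 kcal/mol: of two molecules' translation and rotation only one molecule's is left in the product; zero-point energy and thermal enthalpy make up the other +2.9 kcal/mol of the correction. Whatever the class, over 22,021 computed steps in which two molecules become one, the largest with 28 non-hydrogen atoms, +18.1 kcal/mol is the median correction, and from +16.1 kcal/mol to +19.7 kcal/mol lie four in five; without a class to go by, the estimate is the electronic reaction energy plus 18.1 kcal/mol, give or take 2.0 kcal/mol. That count is mostly of cycloadditions, though, and a whole class of any kind can lie outside its margin, often at about 15 kcal/mol. For the 74 steps counted in this class alone the correction has a median of +17.5 kcal/mol and spans +16.3 kcal/mol to +18.8 kcal/mol in four cases of five; the step told here stands inside that range. The finer rule puts the reaction energy in free energy of a further step of the class at its electronic reaction energy plus 17.5 kcal/mol, margin 1.3 kcal/mol (how far that range reaches from its median); both margins are on the correction between the two kinds of energy, neither on the level's own error. Worked on this step, the rule by the count of molecules gives -27.5 kcal/mol; computed: -26.9 kcal/mol; 0.6 kcal/mol apart, inside the count's margin of 2.0 kcal/mol. With the class's median instead, -45.6 kcal/mol plus 17.5 kcal/mol makes -28.1 kcal/mol, 1.2 kcal/mol away from the computed -26.9 kcal/mol, inside the class's margin of 1.3 kcal/mol; the nearer estimate is the coarser one.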